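Student: In `COC[CH2:2][CH2:3][O:5][C:8](C)=[O:9]>>COC[CH:2]=[CH2:3].C[C:8](=[O:5])[OH:9]`, which bonds have to be made and which have to be broken?

Tutor: H2-O9 has to form, while H2-C2 and C3-O5 have to break. The step drawn here, read from left to right, is an ester pyrolysis (syn elimination of an acid from a carboxylic or carbonic ester). On the left stands one molecule, `COC[CH2:2][CH2:3][O:5][C:8](C)=[O:9]`, an acetate ester. On the right stand two molecules: `[CH2:3]=[CH:2]COC`, allyl methyl ether, and `C[C:8](=[O:5])[OH:9]`, acetic acid. In the ester, O9 is the carbonyl oxygen and O5 is the oxygen that links C8 to C3. In the acid, O9 carries the former H2 as the hydroxyl oxygen and O5 is the carbonyl oxygen. O5-C8 rises to a double bond, and C8-O9 drops to a single bond. C2-C3 rises to a double bond, which is the alkene of the ether. At the transition state the reacting atoms H2, C2, C3, O5, C8 and O9 form a ring of six. C2 carries the methoxymethyl group, and C8 carries the methyl group. Throughout this class one molecule becomes two; a single level serves throughout, B3LYP-D3(BJ)/def2-SVP in the gas phase, for geometries and harmonic frequencies too; a reaction energy here is the product side's energy less the reactant side's, taken between the separate, relaxed molecules of the two sides. The correction of this step is -3.7 kcal/mol: its reaction energy is 23.4 kcal/mol in electronic energy and 19.7 kcal/mol with zero-point energy. Zero-point energy is what vibrations hold even at absolute zero; where one molecule splits, some of its vibrations turn into translation and rotation of the two parts, which takes from the product side's zero-point energy. Taking every class together, over 8,144 computed steps in which one molecule becomes two, none larger than 24 non-hydrogen atoms, the corrections centre on a median of -3.8 kcal/mol, with four in five between -5.0 kcal/mol and -2.4 kcal/mol; where no class is known, take 3.8 kcal/mol off the electronic reaction energy and keep a margin of 1.4 kcal/mol. In this class by itself 226 steps are counted: a median correction of -3.0 kcal/mol, with four in five from -3.5 kcal/mol to -2.4 kcal/mol; this step lies under that range. The class's rule gives a further step's reaction energy with zero-point energy as its electronic reaction energy less 3.0 kcal/mol, give or take 0.6 kcal/mol (how far that range reaches from its median); it is the correction's spread that the margin measures: how accurate the reaction energy is at this level is another matter. This step by the coarser rule: 19.6 kcal/mol, against 19.7 kcal/mol from the calculation, a gap of 0.1 kcal/mol, inside that rule's margin of 1.4 kcal/mol. The class's rule yields 23.4 kcal/mol less 3.0 kcal/mol, that is 20.4 kcal/mol, and leaves 0.7 kcal/mol to the computed 19.7 kcal/mol: outside the class's margin of 0.6 kcal/mol; of the two the rule by the count of molecules lands nearer.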